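The forecaster had the drawn structures, the bonds that change, and the level and medium to be used. It had no geometry and no energy. The reactant is `C=C(C)CC(=O)OC`, with labels `C=[C:3](C)[CH2:9][C:6](=O)[O:2]C`, and the products are `C=C=O` and `C=C(C)OC`.

What must happen can be read off the drawing. C9-C3 breaks and C6-O2 breaks. C3-O2 forms, and the methoxy oxygen ends up on the alkene carbon that bears the methyl group. C9-C6 rises to a double bond, the carbon-carbon double bond of the two-carbon product. The reacting atoms C3, C9, C6 and O2 form a ring of four atoms at the transition state.

How high would the barrier be? The forecaster reasoned that so small a cyclic array would give poor orbital overlap. It thought that a lone pair on O2 could reach for C3 while the old bond of that oxygen gives way, and that this should bring some relief. The forecaster argued that the methyl group on C3 would steady positive character developing there. Even with these helps a high barrier was expected.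

What would the two bonds to oxygen look like at the saddle point? The forecaster pictured the oxygen roughly midway in its migration, so that both bonds should be long. It expected the breaking one to be somewhat shorter than the forming one, since its cleavage was thought to trail as the carbonyl group changes.

Where along the path would the saddle point lie? The forecaster expected a central one, with the bonding changes roughly midway.

Now the calculation, beginning with the geometry. For the new bond to oxygen the optimised saddle point has a C3-O2 distance of 1.71 Å at the transition state, on the way to a C3-O2 distance of 1.37 Å at the product end of the path. The blind forecast of 1.95 Å for C3-O2 at the transition state was 0.24 Å too long.

The old bond to oxygen starts from a C6-O2 distance of 1.35 Å at the reactant end of the path, and the saddle point shows a C6-O2 distance of 1.54 Å at the transition state. On this length, the forecast of 1.85 Å for C6-O2 was 0.31 Å too long.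

The carbon-carbon bond of the ring goes from a C9-C3 distance of 1.52 Å at the reactant end of the path to a C9-C3 distance of 2.13 Å at the transition state.

How far have the bonds come? A convention is needed here: by bond order is meant the Wiberg bond order in the IAO basis, by charge the IAO charge, at B3LYP-D3(BJ)/def2-SVP. Bond by bond, C3-O2 stands at 52% of its change in bond order at the transition state, C9-C3 stands at 60% of its change in bond order and C6-O2 stands at 38% of its change in bond order. Over the set, on average the three forming and breaking bonds stand at 50% of their change in bond order. As to the position of the saddle point, the blind forecast that the transition state would be central holds: this is a central transition state.

What does the climb cost? For the energies, the level is ωB97M-V/def2-TZVP//B3LYP-D3(BJ)/def2-SVP in the gas phase and the energies are given in electronic energy, unless something else is named; a barrier is counted from the minimum at the reactant end of the path. The products lie at a 40.4 kcal/mol reaction energy in electronic energy between the minima at the two ends of the path at ωB97M-V/def2-TZVP//B3LYP-D3(BJ)/def2-SVP in the gas phase. The path has a single stage, and its one saddle point stands for a barrier in electronic energy above the minimum at the reactant end of the path at ωB97M-V/def2-TZVP//B3LYP-D3(BJ)/def2-SVP in the gas phase that comes to 98.0 kcal/mol. Set against that figure, the blind forecast of 62.0 kcal/mol for the barrier in electronic energy above the minimum at the reactant end of the path at ωB97M-V/def2-TZVP//B3LYP-D3(BJ)/def2-SVP in the gas phase was 36.0 kcal/mol too low.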